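`CO[CH:6]=[C:5]=O.CC(C)[CH:1]=[C:8]=O`

Let us begin on the board with the bonds. C6-C8 forms and C5-C1 forms. C6-C5 drops to a single bond, and C1-C8 drops to a single bond as well. The product is drawn with a four-membered ring carrying two ketone groups. We write the methoxy member as `CO[CH:6]=[C:5]=O.CC(C)[CH:1]=[C:8]=O>>CO[C@@H:6]1[C:5](=O)[C@H:1](C(C)C)[C:8]1=O` and the fluoro member as `O=[C:5]=[CH:6]F.CC(C)[CH:1]=[C:8]=O>>CC(C)[C@H:1]1[C:5](=O)[C@@H:6](F)[C:8]1=O`.

Now compare the two drawings. The partner `CC(C)[CH:1]=[C:8]=O` is the same in both, with its isopropyl group on C1. The one change sits on C6, which carries methoxy in `CO[CH:6]=[C:5]=O` and fluoro in `O=[C:5]=[CH:6]F`. That puts the exchanged group directly on an atom that gains a bond, and C5, the atom that takes on the other new bond, stands right next to it.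

What does this one exchange do to the barrier? Does it touch the new bond at C6, the new bond at its neighbour, or both? We need a common footing for the energies: what follows is electronic energy at ωB97M-V/def2-TZVP on geometries from B3LYP-D3(BJ)/def2-SVP in the gas phase wherever nothing else is named, with each barrier counted from the separated molecules. In the calculation, from the methoxy member to the fluoro member the barrier in electronic energy above the separated molecules at ωB97M-V/def2-TZVP//B3LYP-D3(BJ)/def2-SVP in the gas phase goes down by 11.1 kcal/mol, from 14.8 kcal/mol to 3.7 kcal/mol.

Let us turn to the two saddle points and take the bonds one at a time. For what comes next, bond orders are Wiberg bond orders in the IAO basis, at B3LYP-D3(BJ)/def2-SVP. We begin at the atom carrying the exchanged group, and the optimised structures have C6-C8 at the transition state of the fluoro member, 2.88 Å, is longer than that bond at the transition state of the methoxy member, 1.94 Å. We move along to its neighbour C5, where the calculation finds that C5-C1 at the transition state of the methoxy member, 2.73 Å, is longer than that bond at the transition state of the fluoro member, 1.92 Å.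

Which of the two new bonds has come further in each member? Computed, C6-C8 is further along than C5-C1 at the transition state of the methoxy member, and C5-C1 is further along than C6-C8 at the transition state of the fluoro member. How evenly do the two bonds change? Here the synchronicity at the transition state of the methoxy member, 0.43, is larger than that at the transition state of the fluoro member, 0.25. And how far has the pair come overall? We find that the mean share of their change in bond order that the two forming bonds have made at the transition state of the methoxy member, 29%, and that at the transition state of the fluoro member, 27%, are about the same, and the transition state is early in both members.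

Where does the step end once the ring is closed? The calculation has the reaction energy in electronic energy between the separate, relaxed molecules of the two sides at ωB97M-V/def2-TZVP//B3LYP-D3(BJ)/def2-SVP in the gas phase for the fluoro member, -37.9 kcal/mol, is lower than that for the methoxy member, -36.4 kcal/mol. A second pair of barriers comes with the same structures: the barrier in electronic energy above the separated molecules at B3LYP-D3(BJ)/def2-SVP in the gas phase for the fluoro member, 0.2 kcal/mol, is lower than that for the methoxy member, 9.3 kcal/mol.

Does the barrier go along with the C5-C1 distance at the transition state?

In this pair the lower barrier in electronic energy above the separated molecules at ωB97M-V/def2-TZVP//B3LYP-D3(BJ)/def2-SVP in the gas phase goes with the shorter C5-C1 distance at the transition state.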